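Which bonds have to be made and broken in `CC[C:3](=[O:8])[CH-:9][N+:6]#[C:2]c1ccccc1OC>>CC[c:3]1[o:8][c:2](-c2ccccc2OC)[n:6][cH:9]1`? As drawn, from left to right, this step is a ring closure of a C-acyl nitrile ylide to an oxazole. You have one bond to make, C2-O8, and it closes the ring. Is anything broken outright? No: no atom leaves its partner, and the rest of the work lies in how the bonds are drawn around the new one. C3-O8 drops to a single bond. C9-C3 rises to a double bond. C2-N6 is drawn triple on the left and double on the right.

Now take each side in turn. What do you have on the left? It is an open chain, and you can read it from the ethyl group onward. The ethyl group sits on C3, the carbonyl carbon, whose oxygen is O8. C3 is bonded to C9, which carries one hydrogen and the formal negative charge. C9 is bonded to N6, which carries the formal positive charge. At the far end of the chain, C2 bears a benzene ring with a methoxy group on the ring carbon next to the point of attachment.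

And on the right? You have a neutral oxazole, a five-membered ring. Going round it, you meet O8, C2, N6, C9 and C3, then O8 again. The methoxyphenyl group now stands on C2, between O8 and N6. The ethyl group stands on C3, and the hydrogen stands on C9. Neither formal charge remains.

One set of geometries, optimised at B3LYP-D3(BJ)/def2-SVP, serves both levels; the comparison is of electronic energies in the gas phase; a reaction energy is the difference between the reactant and the product, each at its lowest located minimum. For this step the calculation gives a reaction energy of -37.0 kcal/mol at B3LYP-D3(BJ)/def2-SVP and of -45.2 kcal/mol at ωB97M-V/def2-TZVP: a shift of -8.2 kcal/mol. For this class (54 counted steps), the shift has its median at -7.9 kcal/mol; -8.7 kcal/mol to -6.6 kcal/mol holds eight of ten; this step, one of those counted, lies inside that span. For a further step of this class, take 7.9 kcal/mol off its reaction energy at B3LYP-D3(BJ)/def2-SVP to estimate the one at ωB97M-V/def2-TZVP, with a margin of 1.3 kcal/mol, that span's farthest reach from its median; the margin tells how well the one level can stand in for the other in this class, not how accurate either is. On this step: -37.0 kcal/mol less 7.9 kcal/mol gives -44.9 kcal/mol, where ωB97M-V/def2-TZVP gives -45.2 kcal/mol, a gap of 0.3 kcal/mol, inside the margin; without the median shift the two values lie 8.2 kcal/mol apart.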